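Exam question: which bonds have to be made and which change in `CO[C:4](=[CH2:9])/[CH:5]=[CH:8]/OC(C)=O.O=[N+]([O-])[C:1]#[C:7]C(F)(F)F>>CO[C:4]1=[CH:5][C@@H:8](OC(C)=O)[C:1]([N+](=O)[O-])=[C:7](C(F)(F)F)[CH2:9]1`, and what does the calculation give for this step?

C9-C7 and C8-C1 are the two bonds to be made; C9-C4 and C5-C8 each drop to a single bond, C4-C5 rises to a double bond, and the triple bond C7-C1 stands as a double bond on the product side.

The step drawn here, read from left to right, is a Diels-Alder reaction with an alkyne as the dienophile.

The four-carbon partner, `[CH2:9]=[C:4](/[CH:5]=[CH:8]/OC(C)=O)OC`, is a chain running C9, C4, C5, C8, with double bonds at both ends and the single bond C4-C5 in the middle. C9 is a methylene end with two hydrogens. C4 carries a methoxy group, and C5 carries one hydrogen. C8, the other chain end, carries one hydrogen and an acetoxy group bound through its oxygen. C5-C8 is drawn trans, with C4 and that oxygen on opposite sides.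

The other reactant, `O=[N+]([O-])[C:1]#[C:7]C(F)(F)F`, has two carbons joined by a triple bond and no hydrogen on either of them: C1 carries a nitro group through its nitrogen, and C7 carries a trifluoromethyl group.

The new bonds pair the methylene end with the carbon bearing the trifluoromethyl group, and the acetoxy-bearing end with the carbon bearing the nitro group.

The product, `CO[C:4]1=[CH:5][C@@H:8](OC(C)=O)[C:1]([N+](=O)[O-])=[C:7](C(F)(F)F)[CH2:9]1`, is one molecule with a ring of six carbons, read round as C4, C5, C8, C1, C7, C9. Its two ring double bonds are separated on one side by C8 and on the other by C9, now a ring methylene. C8 is drawn as a stereocentre with one defined configuration.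

One set of geometries, optimised at B3LYP-D3(BJ)/def2-SVP, serves both levels; a reaction energy is the difference between the separate, relaxed molecules of the two sides; all energies are electronic energies in the gas phase.

This step's reaction energy is -75.1 kcal/mol at B3LYP/def2-SVP and -85.4 kcal/mol at B3LYP-D3(BJ)/def2-SVP; the shift is -10.3 kcal/mol.

For this class (393 counted steps), the median shift is -9.3 kcal/mol and eight of ten fall between -11.8 kcal/mol and -7.0 kcal/mol; this step, not one of those counted, lies inside that span.

As to a further step of the class, the class's rule gives that step's reaction energy at B3LYP-D3(BJ)/def2-SVP as the one at B3LYP/def2-SVP less 9.3 kcal/mol, give or take 2.5 kcal/mol (how far that span reaches from its median); what the margin covers is the shift's spread among the counted steps, not the error of either level.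

On this step: -75.1 kcal/mol less 9.3 kcal/mol gives -84.4 kcal/mol, against -85.4 kcal/mol at B3LYP-D3(BJ)/def2-SVP; the two values lie 1.0 kcal/mol apart, inside the margin; taken over unchanged, the value at B3LYP/def2-SVP would lie 10.3 kcal/mol from the one at B3LYP-D3(BJ)/def2-SVP.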